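What has to change in `Oc1ccc([C:5](=[CH:6]/[CH:10]=[CH2:4])/[CH:2]=[CH:7]\[CH3:9])cc1>>Oc1ccc([C:5](/[CH:6]=[CH:10]\[CH3:4])=[CH:2]/[CH:7]=[CH2:9])cc1`, and how high is the barrier to it?

The bond H9-C4 has to be made and the bond H9-C9 has to be broken. The step drawn here, read from left to right, is a [1,7]-sigmatropic hydrogen shift.

Start with the reactant. It is an open chain of seven carbon atoms, running C9, C7, C2, C5, C6, C10, C4, and its one substituent is a benzene ring on C5, which carries a hydroxyl group para to that carbon. C9 is a methyl carbon at one end of the chain, and H9 is one of its three hydrogens. C4 is a methylene carbon at the other end, with two hydrogens and a double bond to C10. Between these ends, single and double bonds alternate: C7-C2, C5-C6 and C10-C4 are the double bonds, and C9-C7, C2-C5 and C6-C10 are the single bonds. C7-C2 is drawn cis, with C5 and C9 on one side, and C5-C6 is drawn with C2 and C10 on one side. C7, C2, C6 and C10 each bear one hydrogen, and C5 bears the ring and no hydrogen.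

As H9 passes from C9 to C4, every bond of the chain changes. C9-C7, C2-C5 and C6-C10 each rises to a double bond, and C7-C2, C5-C6 and C10-C4 each drops to a single bond. In the product, C4 is the methyl carbon, now bearing the former H9, and C9 is the methylene end, with two hydrogens. With the labels taken away, the two sides are the same structure.

Electronic energies in the gas phase, barriers from the reactant at its lowest located minimum; both levels on geometries from B3LYP-D3(BJ)/def2-SVP. +2.0 kcal/mol: by so much this step's barrier moves from B3LYP-D3(BJ)/def2-SVP, 20.7 kcal/mol, to B3LYP-D3(BJ)/def2-TZVP, 22.7 kcal/mol. Eight of ten of the 210 steps of its class computed alike show a move between +1.7 kcal/mol and +2.8 kcal/mol, with a median of +2.2 kcal/mol: this step lies inside that span. The barrier at B3LYP-D3(BJ)/def2-SVP with the class's median added came within 0.6 kcal/mol of the barrier at B3LYP-D3(BJ)/def2-TZVP in eight of ten or more of these steps: allow for as much on a next step of the class. This step's own sum, 22.9 kcal/mol, misses its barrier at B3LYP-D3(BJ)/def2-TZVP by 0.2 kcal/mol: within the allowance; with nothing added the two barriers lie 2.0 kcal/mol apart; this step is one of the 210 steps counted.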